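In `C[CH:9]=[N+:1]=[N-:2].COC(=O)C1=CC(=O)[CH:8]=[CH:7]C1=O>>COC(=O)C1=CC(=O)[C@H:8]2[C@@H:9](C)[N:1]=[N:2][C@H:7]2C1=O`, a methyl group and one hydrogen sit on the diazo carbon C9, and each of the alkene carbons C7 and C8 bears one hydrogen and stands next to a ring carbonyl group.

The step drawn here, read from left to right, is a 1,3-dipolar cycloaddition of a diazo compound to an alkene.

The left side holds two molecules. One is diazoethane, `C[CH:9]=[N+:1]=[N-:2]`, a chain C9-N1-N2 drawn with a formal positive charge on N1 and a formal negative charge on N2. The other is `COC(=O)C1=CC(=O)[CH:8]=[CH:7]C1=O`, a para-quinone: a six-membered ring with two carbonyl groups and two ring double bonds, one of them C8-C7 and the other bearing a methyl ester group. The ester-bearing ring carbon is bonded directly to the carbonyl carbon next to C7, while a ring carbon with one hydrogen lies between it and the carbonyl carbon next to C8. The right side holds a single molecule, `COC(=O)C1=CC(=O)[C@H:8]2[C@@H:9](C)[N:1]=[N:2][C@H:7]2C1=O`. Two bonds form: C9-C8 joins the diazo carbon to one alkene carbon, and N2-C7 joins the terminal nitrogen to the other. C9-N1 drops to a single bond, and C8-C7 drops to a single bond. The new ring has five atoms, C7, C8, C9, N1 and N2, and it shares C8-C7 with the six-membered ring. Neither N1 nor N2 carries a formal charge in the product. C7, C8 and C9 are stereocentres there, each drawn with a defined configuration.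

The geometries, the harmonic frequencies and the energies all come from one level, B3LYP-D3(BJ)/def2-SVP in the gas phase; in this class two molecules become one; each reaction energy is the difference between the separate, relaxed molecules of the two sides: what the product side has, less what the reactant side has; 298.15 K, every species an ideal gas at 1 atm. For this step the calculation gives a reaction energy of -28.2 kcal/mol in electronic energy and of -10.1 kcal/mol in free energy: its correction is +18.1 kcal/mol. Two molecules end as one, so free motion has turned into vibration: the entropy term alone comes to +15.0 kcal/mol; the remaining +3.1 kcal/mol of the correction comes from zero-point energy and thermal enthalpy. For the 22,021 computed steps of whatever class in which two molecules become one, the largest with 28 non-hydrogen atoms, +18.1 kcal/mol is the median correction, and from +16.1 kcal/mol to +19.7 kcal/mol lie four in five; a step of an unknown class can go by this: add 18.1 kcal/mol to its electronic reaction energy, give or take 2.0 kcal/mol. That margin comes from the classes counted, most of them cycloadditions, and does not hold for every class: many steps that join two molecules add only about 15 kcal/mol. Counting this class alone, 719 steps give a median correction of +18.4 kcal/mol, four in five between +17.2 kcal/mol and +19.5 kcal/mol; the step told here stands inside that range. To estimate the reaction energy in free energy of a further step of this class, add 18.4 kcal/mol to its electronic reaction energy and allow 1.2 kcal/mol, that range's farthest reach from its median; the margins told here describe the correction's spread, not the reaction energy's accuracy. On this step the rule by the count of molecules gives -10.1 kcal/mol, which is the computed value to the tenth. The class's rule yields -28.2 kcal/mol plus 18.4 kcal/mol, that is -9.8 kcal/mol, and leaves 0.3 kcal/mol to the computed -10.1 kcal/mol: inside the class's margin of 1.2 kcal/mol; on this step the rule by the count of molecules is the closer of the two. On the same geometries the more reliable ωB97M-V/def2-TZVP gives this step an electronic reaction energy of -35.2 kcal/mol.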